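`CO[C:9](=[CH2:2])[N-:8][N+:4]#[C:6]C1CCCC1`

Question: for the step below, how far does the barrier differ from level to level when one set of geometries serves all the levels?

Answer: the drawn reactant is an open chain, and the groups at its ends come first. At one end, C9 carries a methoxy group and is doubly bonded to the methylene carbon C2. At the other end, C6 carries a cyclopentyl ring and is triply bonded to N4. Between these ends lie N8, with a formal negative charge, and N4, with a formal positive charge. The reaction as drawn is `CO[C:9](=[CH2:2])[N-:8][N+:4]#[C:6]C1CCCC1>>CO[C:9]1=[N:8][N:4]=[C:6](C2CCCC2)[CH2:2]1`. The step drawn here, read from left to right, is a 1,5-electrocyclisation of an N-vinyl nitrile imine.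

The new bond is C6-C2, and in the product it closes a five-membered ring of C9, N8, N4, C6 and C2. C9-C2 drops to a single bond, and N8-C9 rises to a double bond. C6-N4, triple in the drawn reactant, is double in the drawn product. The methoxy group stays on C9, the cyclopentyl ring stays on C6, and the product carries no formal charges.

The saddle point and the minima on both sides were optimised at B3LYP-D3(BJ)/def2-SVP. The levels PBE0-D3(BJ)/def2-SVP, M06-2X/6-311+G(d,p) and ωB97X-D/6-311+G(d,p) are single points on those geometries. Two questions are open. What does going to each of these levels do to the barrier? And how high is the barrier at each level?

Here the level is B3LYP-D3(BJ)/def2-SVP in the gas phase, energies are told in electronic energy and a barrier is measured from the reactant at its lowest located minimum, save where something else is named. Take the level with the basis set of the geometry's own level to begin with: from B3LYP-D3(BJ)/def2-SVP to PBE0-D3(BJ)/def2-SVP//B3LYP-D3(BJ)/def2-SVP the barrier, counted from the reactant at its lowest located minimum, moves by 0.2 kcal/mol: the two values count as about the same; both barriers are in electronic energy in the gas phase. Two levels remain, and they share one basis set. For the one named M06-2X, from B3LYP-D3(BJ)/def2-SVP to M06-2X/6-311+G(d,p)//B3LYP-D3(BJ)/def2-SVP the barrier, counted from the reactant at its lowest located minimum, moves by 0.0 kcal/mol: the two values count as about the same; both barriers are in electronic energy in the gas phase. For the remaining one, from B3LYP-D3(BJ)/def2-SVP to ωB97X-D/6-311+G(d,p)//B3LYP-D3(BJ)/def2-SVP the barrier, counted from the reactant at its lowest located minimum, falls by 1.6 kcal/mol; both barriers are in electronic energy in the gas phase.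

Now the barriers themselves, in the same sequence. The geometry's own level gives the step a barrier of 14.7 kcal/mol above the reactant at its lowest located minimum, in electronic energy at B3LYP-D3(BJ)/def2-SVP in the gas phase. The next single point yields a barrier of 14.5 kcal/mol above the reactant at its lowest located minimum, in electronic energy at PBE0-D3(BJ)/def2-SVP//B3LYP-D3(BJ)/def2-SVP in the gas phase. Then comes a barrier of 14.7 kcal/mol above the reactant at its lowest located minimum, in electronic energy at M06-2X/6-311+G(d,p)//B3LYP-D3(BJ)/def2-SVP in the gas phase. The sequence closes with a barrier of 13.1 kcal/mol above the reactant at its lowest located minimum, in electronic energy at ωB97X-D/6-311+G(d,p)//B3LYP-D3(BJ)/def2-SVP in the gas phase.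

What, finally, separates the two ends of the step in energy at these levels? The calculation assigns the step a reaction energy of -43.5 kcal/mol between the reactant and the product, each at its lowest located minimum, in electronic energy at B3LYP-D3(BJ)/def2-SVP in the gas phase. The next entry is a reaction energy of -48.9 kcal/mol between the reactant and the product, each at its lowest located minimum, in electronic energy at PBE0-D3(BJ)/def2-SVP//B3LYP-D3(BJ)/def2-SVP in the gas phase. Then comes a reaction energy of -50.2 kcal/mol between the reactant and the product, each at its lowest located minimum, in electronic energy at M06-2X/6-311+G(d,p)//B3LYP-D3(BJ)/def2-SVP in the gas phase. The remaining single point yields a reaction energy of -52.5 kcal/mol between the reactant and the product, each at its lowest located minimum, in electronic energy at ωB97X-D/6-311+G(d,p)//B3LYP-D3(BJ)/def2-SVP in the gas phase.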